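`FC(F)(F)[C:8]1=[N:4][C@@H:3](C2CCC2)[CH2:1]1`

Let us look at the four-membered ring and at what hangs on it. C8 carries a trifluoromethyl group and is double-bonded to N4; C3 carries a cyclobutyl group and one hydrogen; C1 is a plain methylene joined to both C3 and C8. Here is the step on the board: `FC(F)(F)[C:8]1=[N:4][C@@H:3](C2CCC2)[CH2:1]1>>FC(F)(F)[C:8](/[N:4]=[CH:3]/C1CCC1)=[CH2:1]`.

We can read the changes straight off the drawing. C1-C3 breaks, so the ring opens. C1-C8 rises to a double bond, N4-C3 rises to a double bond, and C8-N4 drops to a single bond. The step drawn here, read from left to right, is a four-electron ring opening of a 1-azetine.

So we have three questions for the board. How high is the saddle point above the ring? Where does the product lie in energy? And how far do those two numbers differ from one level to the next?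

The saddle point and the minima on both sides were optimised at B3LYP-D3(BJ)/def2-SVP, and each other level we take up is a single point on those geometries. Unless the sentence names something else, read every energy as electronic energy at B3LYP-D3(BJ)/def2-SVP in the gas phase and every barrier as measured from the reactant at its lowest located minimum. The calculation gives this step a barrier of 31.0 kcal/mol in electronic energy above the reactant at its lowest located minimum at B3LYP-D3(BJ)/def2-SVP in the gas phase. Across to the product, the step has a -9.2 kcal/mol reaction energy in electronic energy between the reactant and the product, each at its lowest located minimum at B3LYP-D3(BJ)/def2-SVP in the gas phase.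

Now we keep those geometries and turn to M06-2X/def2-TZVP. Here the step carries a barrier of 33.3 kcal/mol in electronic energy above the reactant at its lowest located minimum at M06-2X/def2-TZVP//B3LYP-D3(BJ)/def2-SVP in the gas phase. With B3LYP-D3(BJ)/def2-SVP as the reference, M06-2X/def2-TZVP//B3LYP-D3(BJ)/def2-SVP gives a barrier, counted from the reactant at its lowest located minimum, that is 2.3 kcal/mol higher, in electronic energy in the gas phase. For the product side we write down a -7.1 kcal/mol reaction energy in electronic energy between the reactant and the product, each at its lowest located minimum at M06-2X/def2-TZVP//B3LYP-D3(BJ)/def2-SVP in the gas phase.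

Next on the board, with the same basis set, comes PBE0-D3(BJ)/def2-TZVP. We now have a barrier of 32.7 kcal/mol in electronic energy above the reactant at its lowest located minimum at PBE0-D3(BJ)/def2-TZVP//B3LYP-D3(BJ)/def2-SVP in the gas phase. With B3LYP-D3(BJ)/def2-SVP as the reference, PBE0-D3(BJ)/def2-TZVP//B3LYP-D3(BJ)/def2-SVP gives a barrier, counted from the reactant at its lowest located minimum, that is 1.7 kcal/mol higher, in electronic energy in the gas phase. The product side comes out as a -4.9 kcal/mol reaction energy in electronic energy between the reactant and the product, each at its lowest located minimum at PBE0-D3(BJ)/def2-TZVP//B3LYP-D3(BJ)/def2-SVP in the gas phase.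

That leaves ωB97X-D/6-311+G(d,p), with another functional and another basis set. For the saddle point we write a barrier of 35.3 kcal/mol in electronic energy above the reactant at its lowest located minimum at ωB97X-D/6-311+G(d,p)//B3LYP-D3(BJ)/def2-SVP in the gas phase. With B3LYP-D3(BJ)/def2-SVP as the reference, ωB97X-D/6-311+G(d,p)//B3LYP-D3(BJ)/def2-SVP gives a barrier, counted from the reactant at its lowest located minimum, that is 4.3 kcal/mol higher, in electronic energy in the gas phase. The last entry on the board is a -3.9 kcal/mol reaction energy in electronic energy between the reactant and the product, each at its lowest located minimum at ωB97X-D/6-311+G(d,p)//B3LYP-D3(BJ)/def2-SVP in the gas phase.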